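How high is the climb that turns this open chain into a ring?

The step as drawn is `CC(C)C[N+:3](=[CH2:5])[C-:7](C#N)[C:2](C)=[O:6]>>CC(C)C[N:3]1[CH2:5][O:6][C:2](C)=[C:7]1C#N`. The step drawn here, read from left to right, is a ring closure of an acyl azomethine ylide to a 4-oxazoline.

Which bonds have to change? The drawing shows one new bond, C5-O6, joining the methylene end on N3 to the acyl oxygen. N3-C5 drops to a single bond. C2-O6 drops to a single bond as well, and C7-C2 rises to a double bond. O6 and C5 are the two ends of the chain O6, C2, C7, N3, C5. The product holds a five-membered ring.

What sits on these atoms? N3 bears the branched alkyl group and the formal positive charge. C7 bears the cyano group and the formal negative charge. C2 bears a methyl group. The product drawing has neither formal charge.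

How close have the two ends come at the saddle point? The optimised structure, with a single imaginary frequency of 262i cm-1, has C5-O6 at 2.04 Å at the transition state. The ring in the product has C5-O6 at 1.46 Å at the product end of the path.

How far has the bonding moved along the chain? By bond order is meant the Wiberg bond order in the IAO basis, by charge the IAO charge, at B3LYP-D3(BJ)/def2-SVP. The saddle point has C5-O6 with a bond order of 0.37 at the transition state, and C5-O6 stands at 34% of its change in bond order. Three bonds of the old chain stand as C7-C2 with a bond order of 1.34, N3-C5 with a bond order of 1.45 and C2-O6 with a bond order of 1.45. This is an early transition state, and the path has a single stage.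

What happens to the charge on the two closing atoms? The calculation puts a charge of -0.19 e on C5 at the reactant end of the path, then a charge of -0.02 e on C5 at the transition state. At the oxygen end stand a charge of -0.47 e on O6 at the reactant end of the path, then a charge of -0.44 e on O6 at the transition state.

Now the climb itself. Here the level is ωB97M-V/def2-TZVP//B3LYP-D3(BJ)/def2-SVP in the gas phase, energies are told in electronic energy and a barrier is measured from the reactant at its lowest located minimum, save where something else is named. The ring closure costs a barrier that comes to 8.8 kcal/mol in electronic energy above the reactant at its lowest located minimum at ωB97M-V/def2-TZVP//B3LYP-D3(BJ)/def2-SVP in the gas phase.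

Does a surrounding medium alter the picture? Going from the gas phase to the SMD (solvation model based on density) continuum model of acetonitrile at B3LYP-D3(BJ)/def2-SVP, in electronic energy, moves the barrier, counted from the reactant at its lowest located minimum, by 0.3 kcal/mol: the two values count as about the same.

Where does the step end? The ring is reached with a reaction energy that comes to -7.0 kcal/mol in electronic energy between the reactant and the product, each at its lowest located minimum at ωB97M-V/def2-TZVP//B3LYP-D3(BJ)/def2-SVP in the gas phase.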